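`C/[N:2]=[C:4](\C1CCC1)[O:8][C:5](C)=O`

The nitrogen N2 carries a methyl group, the carbon C4 carries a cyclobutyl ring, and an acetyl group hangs on O8: `C/[N:2]=[C:4](\C1CCC1)[O:8][C:5](C)=O>>C[N:2]([C:4](C1CCC1)=[O:8])[C:5](C)=O`.

The step drawn here, read from left to right, is a Mumm rearrangement.

The left-hand molecule is built around C4, which has three partners: the cyclobutyl ring through a carbon-carbon single bond, N2 through a double bond, and O8 through a single bond. The cyclobutyl ring has four carbons, and one of them is bonded directly to C4. N2 bears the methyl group and a lone pair, and it has no hydrogen. The double bond between N2 and C4 is drawn with a set geometry: the methyl group on N2 lies trans to O8 and cis to the cyclobutyl ring. O8 links C4 to C5, the carbonyl carbon of the acetyl group. C5 bears a methyl group and a doubly bonded oxygen. That oxygen carries no label, and it stays on C5 through the step. Neither molecule has a formal charge.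

Four bonds between labelled atoms change. O8-C5 breaks and N2-C5 forms in the same step, so C5 changes partner from O8 to N2. C4-O8 rises to a double bond. C4-N2 drops to a single bond. New in the right-hand molecule is a nitrogen with three single bonds, to its methyl group, to C4 and to C5, and both C4 and C5 are now carbonyl carbons. C4 still bears the cyclobutyl ring.

The geometries come from B3LYP-D3(BJ)/def2-SVP; the barriers, electronic energies in the gas phase, count from the reactant at its lowest located minimum. From B3LYP/def2-SVP to B3LYP-D3(BJ)/def2-SVP this step's barrier goes from 16.6 kcal/mol to 17.2 kcal/mol: by +0.6 kcal/mol. Its class, 96 steps computed alike, has a median of -0.9 kcal/mol for that change, with eight of ten from -1.9 kcal/mol to +0.3 kcal/mol: this step lies over the upper end of that span. Add the class's median to a barrier at B3LYP/def2-SVP: in eight of ten or more of these steps the sum lay within 1.2 kcal/mol of the barrier at B3LYP-D3(BJ)/def2-SVP; on a next step of the class allow for as much. On this step itself 16.6 kcal/mol with the median added gives 15.7 kcal/mol, 1.5 kcal/mol from the 17.2 kcal/mol at B3LYP-D3(BJ)/def2-SVP: outside that allowance; without the median added the miss is 0.6 kcal/mol; this step is one of the 96 steps counted.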